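`O=[C:8]1[CH2:2]/[C:6](=C\c2ccccn2)[O:5]1`

Start with what sits around the reacting atoms. C8 carries a carbonyl oxygen, C2 is a methylene group, and C6 carries an exocyclic double bond to a carbon that bears one hydrogen and a pyridine ring, joined through the ring carbon next to the pyridine nitrogen. The reaction as drawn is `O=[C:8]1[CH2:2]/[C:6](=C\c2ccccn2)[O:5]1>>O=[C:8]=[O:5].C(c1ccccn1)=[C:6]=[CH2:2]`. As drawn, from left to right, this step is a loss of carbon dioxide from a 4-alkylidene beta-lactone to an allene. What is the molecule on the left? You have a ring of four atoms, C8, C2, C6 and O5, in which O5 links C8 to C6 on one side and C2 links them on the other. Which bonds change? C2-C8 breaks. O5-C6 breaks. You can see that these two lie on opposite sides of the ring. C2-C6 rises to a double bond, and C8-O5 rises to a double bond. And what stands on the right? You get two molecules: carbon dioxide, in which C8 bears two oxygens by double bonds, and an allene, in which C6 bears two double bonds, one to C2 and one to the carbon with the pyridine ring, and C2 is the methylene end. B3LYP-D3(BJ)/def2-SVP, gas phase, for energies, geometries and harmonic frequencies alike; in this class one molecule passes through the saddle point, and both barriers count from the reactant at its lowest located minimum. A barrier with zero-point energy is the electronic barrier plus the change in the energy that vibrations retain at absolute zero. For this step the calculation gives 51.8 kcal/mol in electronic energy and 48.6 kcal/mol with zero-point energy: its correction is -3.2 kcal/mol. 60 of this class's steps give a median correction of -3.0 kcal/mol; their middle four fifths span -3.3 kcal/mol to -2.7 kcal/mol; the step told here lies inside that range. Taking 3.0 kcal/mol off the electronic barrier of each of these steps gave the one with zero-point energy to within 0.3 kcal/mol in at least four cases in five: the margin to keep. Here: 51.8 kcal/mol less 3.0 kcal/mol leaves 48.8 kcal/mol, against 48.6 kcal/mol computed: 0.2 kcal/mol apart, inside the margin.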